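Two bonds have to be made in `CS[c:3]1o[cH:7][cH:4][cH:6]1.C[C:5](C(=O)C(F)(F)F)=[CH2:1]>>CS[C@@:3]12O[C@@H:7]([CH:4]=[CH:6]1)[C@:5](C)(C(=O)C(F)(F)F)[CH2:1]2`: C3-C1 and C7-C5. No bond breaks outright. C1-C5 drops to a single bond, C3-C6 drops to a single bond, C4-C7 drops to a single bond, and C6-C4 rises to a double bond. Look at where everything ends up: the ring oxygen now bridges C3 and C7, C3 keeps its methylthio group, and C5 keeps its methyl and trifluoroacetyl groups.

As drawn, from left to right, this step is a Diels-Alder reaction.

The reacting atoms form a ring of six atoms at the transition state, and this one is exo, with trifluoroacetyl as the reference group. So how high is the barrier? And which of its several correct numbers do you quote? Let us agree on a convention: energies are given in electronic energy at ωB97M-V/def2-TZVP//B3LYP-D3(BJ)/def2-SVP in the gas phase and a barrier is counted from the separated molecules, unless something else is named. Here the saddle point stands at a 17.8 kcal/mol barrier at ωB97M-V/def2-TZVP//B3LYP-D3(BJ)/def2-SVP in the gas phase, in electronic energy, above the separated molecules.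

Now walk through the kinds of energy. What does zero-point energy do? You get a 19.2 kcal/mol barrier at ωB97M-V/def2-TZVP//B3LYP-D3(BJ)/def2-SVP in the gas phase, in electronic energy with zero-point energy, above the separated molecules. And enthalpy? Next comes an 18.5 kcal/mol barrier at ωB97M-V/def2-TZVP//B3LYP-D3(BJ)/def2-SVP in the gas phase, in enthalpy, above the separated molecules.

What is the free energy of activation? It is the thermodynamic cost of reaching the saddle point from its starting point, at a chosen temperature and standard state. The step carries a 34.0 kcal/mol barrier at ωB97M-V/def2-TZVP//B3LYP-D3(BJ)/def2-SVP in the gas phase, in free energy (harmonic, 1 atm), above the separated molecules. Change the treatment of the low modes and you read a 34.1 kcal/mol barrier at ωB97M-V/def2-TZVP//B3LYP-D3(BJ)/def2-SVP in the gas phase, in free energy (low modes after Grimme, 1 atm), above the separated molecules. Go back and change the standard state, and you arrive at a 32.1 kcal/mol barrier at ωB97M-V/def2-TZVP//B3LYP-D3(BJ)/def2-SVP in the gas phase, in free energy (harmonic, 1 M), above the separated molecules. Make both changes and you have a 32.2 kcal/mol barrier at ωB97M-V/def2-TZVP//B3LYP-D3(BJ)/def2-SVP in the gas phase, in free energy (low modes after Grimme, 1 M), above the separated molecules.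

From where do you count? Everything so far starts at the separated molecules. Is there a second starting point? The second zero gives a 21.4 kcal/mol barrier at ωB97M-V/def2-TZVP//B3LYP-D3(BJ)/def2-SVP in the gas phase, in electronic energy, above the complex of the two partners. The free-energy counterpart is a 24.3 kcal/mol barrier at ωB97M-V/def2-TZVP//B3LYP-D3(BJ)/def2-SVP in the gas phase, in free energy (harmonic, 1 M), above the complex of the two partners. Counted from the complex of the two partners the barrier in electronic energy at B3LYP-D3(BJ)/def2-SVP in the gas phase is 8.4 kcal/mol higher than counted from the separated molecules. Keep basis-set superposition in mind: with a double-zeta basis, partners that sit close use each other's basis functions, so the complex and the saddle point both come out a few kcal/mol too low relative to the separated molecules.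

Where does the step lead? The step shows a 1.2 kcal/mol reaction energy at B3LYP-D3(BJ)/def2-SVP in the gas phase, in electronic energy, between the minima at the two ends of the path. It also shows a -7.8 kcal/mol reaction energy at ωB97M-V/def2-TZVP//B3LYP-D3(BJ)/def2-SVP in the gas phase, in electronic energy, between the minima at the two ends of the path.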